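Read from left to right, `C/[N:7]=[CH:6]/[O:2][c:8]1ccc(Cl)cn1>>C[N:7]([CH:6]=[O:2])[c:8]1ccc(Cl)cn1` has a methyl group on N7, one hydrogen on C6, and a chloropyridine ring attached to O2 through C8. As drawn, from left to right, this step is a Chapman rearrangement. The left-hand molecule holds a chain of four reacting atoms, C8, O2, C6 and N7, with the pyridine ring at its C8 end and the methyl group at its N7 end. O2 stands between two carbons, C8 and C6, and carries a single bond to each. C6 carries its hydrogen, the single bond to O2 and a double bond to N7. N7 has two neighbours, C6 and the methyl carbon. C8 belongs to the pyridine ring: one of its ring neighbours is the ring nitrogen, the other a ring carbon bearing hydrogen. The chlorine stands on the ring carbon para to C8. No atom carries a formal charge on either side, and both sides hold the same atoms, in one molecule each. Four bonds change. C8-N7 forms and joins the two ends of the chain. C8-O2 breaks, which detaches O2 from the pyridine ring. O2-C6 rises to a double bond, and C6-N7 drops to a single bond. No hydrogen changes its place, the methyl group stays on N7, and the chlorine stays on its ring carbon. New in the product is a formyl group on nitrogen: C6 now bears O2 as a carbonyl oxygen, and N7 now bears three carbons, C6, C8 and the methyl carbon. B3LYP-D3(BJ)/def2-SVP for energies, geometries and harmonic frequencies alike, an ideal gas at 298.15 K and 1 atm; in this class one molecule passes through the saddle point, and barriers count from the reactant at its lowest located minimum. Added here are the changes in zero-point energy and thermal enthalpy and the entropy term, which is minus the temperature times the change in entropy. In electronic energy 40.1 kcal/mol, in free energy 38.9 kcal/mol: this reaction's correction comes to -1.2 kcal/mol. 127 reactions of the class are counted: their median correction is -1.0 kcal/mol, and four of five run from -1.7 kcal/mol to -0.5 kcal/mol; here it lies inside that range. A margin of 0.7 kcal/mol around the electronic barrier less 1.0 kcal/mol took in at least four in five of these reactions: keep it for a further reaction. Here: 39.1 kcal/mol with the median correction, 38.9 kcal/mol by the calculation: 0.2 kcal/mol apart, inside the margin.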